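At the reactant end of the path two molecules lie side by side, with every bond still as drawn. One is the ylide `C/[N+:2]([CH2-:9])=[CH:7]/C#N`, in which the positively charged N2 carries a methyl group, the anionic methylene C9, and the carbon C7, drawn with a double bond to N2 and bearing the cyano group. The other is propene, `C[CH:4]=[CH2:1]`, whose double bond joins the terminal methylene C1 to C4, the carbon that carries the methyl group. The product is `C[N:2]1[CH2:9][CH2:1][C@H:4](C)[C@@H:7]1C#N`, a saturated five-membered ring made of one nitrogen and four carbon atoms. Reading the two sides against each other gives the bonds that change. C7-C4 forms and C9-C1 forms, so the three-atom unit C9, N2, C7 is tied at both ends to the two alkene carbons. C4-C1 and N2-C7 each drop to a single bond. The formal charges on N2 and C9 are gone in the product, and the carbons C4 and C7 have become stereocentres. The geometry of the transition state is exo.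

Several questions are open. Where along the path does the transition state lie? How long are the two new bonds there, and what bond order does each carry? How high is the barrier? Do the bonds change in one stage or in several?

Two conventions are needed to follow the path. For the bonding, by bond order is meant the Wiberg bond order in the IAO basis. For the energies, unless something else is named, an energy here is an electronic energy at B3LYP-D3(BJ)/def2-SVP in the gas phase, and a barrier is counted from the complex of the two partners.

The place to look at is the top of the energy profile, and there the two contacts between the partners, from C7 to C4 and from C9 to C1. In the calculation, at 32% of the stretch of the path in which the bonds change the electronic energy at B3LYP-D3(BJ)/def2-SVP in the gas phase is 6.2 kcal/mol above the complex of the two partners, with C7-C4 at 2.62 Å (bond order 0.22), C9-C1 at 2.26 Å (0.34). As for the position of the saddle point, the transition state lies at 32% of the stretch of the path in which the bonds change, and judged by how far the bond changes have come, the transition state is early. The climb from the complex to this point is a 6.2 kcal/mol barrier in electronic energy above the complex of the two partners at B3LYP-D3(BJ)/def2-SVP in the gas phase. A single-point energy on the same geometry yields a 7.8 kcal/mol barrier in electronic energy above the complex of the two partners at ωB97M-V/def2-TZVP//B3LYP-D3(BJ)/def2-SVP in the gas phase.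

Beyond the saddle point the same two distances are followed toward the ring. Each new bond has a computed midpoint of its change: C9-C1 is half changed at 43% of the stretch of the path in which the bonds change, and C7-C4 is half changed at 55% of that stretch. On the question of stages, along the path the bonds change in one stage.

What remains to look at is a point on the product side, where the five atoms C9, N2, C7, C4 and C1 are closing into the ring. The computed path shows that at 75% of the stretch of the path in which the bonds change the electronic energy at B3LYP-D3(BJ)/def2-SVP in the gas phase is 20.2 kcal/mol below the complex of the two partners, with C7-C4 at 2.13 Å (bond order 0.68), C9-C1 at 1.65 Å (0.92).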